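How high is the barrier in `Fc1cc(F)cc([N+:1]([BH3-:6])=[CH2:7])c1>>Fc1cc(F)cc([N:1]([BH2:6])[CH3:7])c1`?

Let us read the drawing slowly before we touch any energy. On the left, N1 carries a phenyl ring with two fluorines, a double bond to the methylene carbon C7, and a single bond to B6, a boron with three hydrogens. N1 has a formal plus charge and B6 a formal minus charge. On the right both formal charges are gone, B6 keeps two hydrogens, and C7 has become a methyl group. As drawn, from left to right, this step is a hydride shift from boron to carbon in the Lewis adduct of a borane and an imine. The step starts from the Lewis adduct of the borane and the imine, and the B-N bond stays; the saddle point and the path are computed here for that adduct alone, in the gas phase.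

So what has to happen on the board? H6-C7 forms, B6-H6 breaks, and C7-N1 drops to a single bond. B6 and C7 are both bonded to N1, so H6 moves between two neighbours of the same atom. That leaves us with three questions. How long are the two reacting bonds at the saddle point? How far has each one come? And where does the charge stand on the three atoms involved?

We take the saddle point, which has a single imaginary frequency of 449i cm-1. The optimised structure has H6-C7 at 2.00 Å and B6-H6 at 1.26 Å at the transition state. For scale, we put beside these a B6-H6 distance of 1.22 Å at the reactant end of the path and an H6-C7 distance of 1.10 Å at the product end of the path.

Now for how far the bonds have come. By bond order is meant the Wiberg bond order in the IAO basis, by charge the IAO charge, at B3LYP-D3(BJ)/def2-SVP. H6-C7 has made 10% of its change in bond order at the transition state, and B6-H6 has made 17% of its change in bond order. On average the two forming and breaking bonds stand at 14% of their change in bond order, and this is an early transition state. The bonds at N1 have their own numbers at that point: the calculation finds a bond order of 1.50 for C7-N1 at the transition state and a bond order of 0.69 for B6-N1. Along the path the bonds change in one stage.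

What about the charges? Boron B6 holds -0.35 e on B6 at the reactant end of the path, against -0.27 e on B6 at the transition state. The travelling H6 carries -0.04 e on H6 at the reactant end of the path, against 0.01 e on H6 at the transition state. The receiving carbon C7 holds -0.07 e on C7 at the reactant end of the path, against 0.01 e on C7 at the transition state.

Back to our opening question, with one convention fixed on the board: the setting, unless another is named: electronic energy, ωB97M-V/def2-TZVP//B3LYP-D3(BJ)/def2-SVP, the gas phase, with a barrier measured from the minimum at the reactant end of the path. The climb comes out as a barrier of 25.8 kcal/mol at ωB97M-V/def2-TZVP//B3LYP-D3(BJ)/def2-SVP in the gas phase, in electronic energy, above the minimum at the reactant end of the path. And where does the step end? The calculation puts its end at a -34.0 kcal/mol reaction energy at ωB97M-V/def2-TZVP//B3LYP-D3(BJ)/def2-SVP in the gas phase, in electronic energy, between the minima at the two ends of the path.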